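In `C[S:2][O:7][C@H:9](c1ncco1)[C:1]#[CH:8]>>C[S@:2]([CH:8]=[C:1]=[CH:9]c1ncco1)=[O:7]`, C9 carries a hydrogen, the oxazole ring, O7 and the alkyne carbon C1. O7 links C9 to S2, which bears a methyl group, and the terminal alkyne carbon C8 carries one hydrogen. As drawn, from left to right, this step is a [2,3]-sigmatropic rearrangement of a propargylic sulfenate to an allenyl sulfoxide. As drawn, C8-S2 forms and C9-O7 breaks. C1-C9 rises to a double bond, and O7-S2 rises to a double bond. C8-C1 is a triple bond on the left of the drawing and a double bond on the right. At the transition state the reacting atoms S2, O7, C9, C1 and C8 form a ring of five atoms.

The forecaster reasoned that S2 would reach across to C8 while C9-O7 would loosen. The forecaster argued that the oxazole ring would delocalize any positive or radical character building at C9. The forecaster concluded that the breaking side of the ring should run ahead of the forming side. The forecaster reasoned that the stabilization at C9 should lower the barrier, and that the small methyl group on sulfur and the open alkyne end should let S2 reach C8 with ease. The forecaster thought the transition state should resemble the reactant in its geometry, and that the lead of the carbon-oxygen bond should push it toward the middle. It concluded that the transition state would be central. The forecaster expected a direct descent from the saddle point with no intermediate and no hidden second phase, which would make the path a single stage.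

Here the level is B3LYP-D3(BJ)/def2-SVP in the gas phase, energies are told in electronic energy and a barrier is measured from the minimum at the reactant end of the path, save where something else is named. Throughout, by bond order is meant the Wiberg bond order in the IAO basis, by charge the IAO charge. The bonds to look at are C8-S2 and C9-O7: once 26% of the stretch of the path in which the bonds change lies behind, the electronic energy at B3LYP-D3(BJ)/def2-SVP in the gas phase has come to 15.3 kcal/mol above the minimum at the reactant end of the path; C8-S2 measures 2.70 Å (bond order 0.15), C9-O7 measures 1.78 Å (0.59).

Where does the transition state lie? The transition state is reached at 36% of the stretch of the path in which the bonds change. The path carries a barrier that comes to 20.6 kcal/mol above the minimum at the reactant end of the path, in electronic energy at ωB97M-V/def2-TZVP//B3LYP-D3(BJ)/def2-SVP in the gas phase. Beside it stands a barrier that comes to 16.2 kcal/mol above the minimum at the reactant end of the path, in electronic energy at B3LYP-D3(BJ)/def2-SVP in the gas phase. The blind forecast of 17.0 kcal/mol for the barrier in electronic energy above the minimum at the reactant end of the path at B3LYP-D3(BJ)/def2-SVP in the gas phase proved 0.8 kcal/mol too high, which counts as a hit. As to the place of the saddle point, the blind forecast that the transition state would be central holds: judged by how far the bond changes have come at the transition state, 41% on average (under 40% early, over 60% late), the transition state is central; the per cent of the stretch says where it lies on the way, which is another measure.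

Do C8-S2 and C9-O7 change together or one after the other? The blind forecast that C9-O7 would change before C8-S2 along the path has the numbers leaning its way: the bond orders put C9-O7 ahead, though the lead is not wide enough on every measure for a firm call. The forecast that the path would run in one stage holds: along the path the bonds change in one stage.

C9-O7 and C8-S2 are again the bonds to look at on the far side of the saddle point: once 49% of the stretch of the path in which the bonds change lies behind, the electronic energy at B3LYP-D3(BJ)/def2-SVP in the gas phase has come to 15.0 kcal/mol above the minimum at the reactant end of the path; C8-S2 measures 2.43 Å (bond order 0.35), C9-O7 measures 2.11 Å (0.29). The path goes on beyond the point at 49% of that stretch: the energy there is still 16.3 kcal/mol above the minimum at the product end of the path. The calculation gives a reaction energy of -1.3 kcal/mol between the minima at the two ends of the path, in electronic energy at B3LYP-D3(BJ)/def2-SVP in the gas phase. The def2-SVP basis is too small for the bonds of oxidised sulfur. This step's reaction energy is better taken from ωB97M-V/def2-TZVP, which on the same geometries gives -8.9 kcal/mol.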